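Start with the drawing. `C[C:2](=O)[C@@:1]1(C)[CH:5]=[CH:3][C:8](c2ccccn2)=[CH:7]1>>C[C:2](=O)[C@H:7]1[C:1](C)=[CH:5][CH:3]=[C:8]1c1ccccn1` The ring of the reactant has five carbons. C1 is the ring carbon with two groups on it: a methyl group and an acetyl group, the latter attached through its carbonyl carbon C2. The neighbours of C1 in the ring are C5 and C7. C7 carries one hydrogen and is double-bonded to C8, and C8 carries the pyridine ring, attached at the carbon next to its nitrogen. On the right-hand side, the methyl group and the pyridine ring stay where they were, while the acetyl group now stands on C7, beside that same hydrogen. The bond C2-C1 breaks and the new bond C2-C7 forms. In the same step, C1-C5 and C8-C3 each rise to a double bond, while C7-C8 and C3-C5 each drop to a single bond.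

As drawn, from left to right, this step is a [1,5]-sigmatropic shift of an acyl group around a cyclopentadiene ring.

Two questions matter to anyone planning around this step. How high is the climb for the acetyl group on its way from C1 to C7? And what happens to that figure as one passes from one kind of energy to the next?

The level is ωB97M-V/def2-TZVP//B3LYP-D3(BJ)/def2-SVP in the gas phase and the energies are given in electronic energy, unless something else is named; a barrier is counted from the reactant at its lowest located minimum. For the bare electronic energy, the calculation places the saddle point at a 20.9 kcal/mol barrier in electronic energy above the reactant at its lowest located minimum at ωB97M-V/def2-TZVP//B3LYP-D3(BJ)/def2-SVP in the gas phase.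

The zero-point term comes next, and with it the step shows a 20.1 kcal/mol barrier in electronic energy with zero-point energy above the reactant at its lowest located minimum at ωB97M-V/def2-TZVP//B3LYP-D3(BJ)/def2-SVP in the gas phase. Going from electronic energy to electronic energy with zero-point energy at B3LYP-D3(BJ)/def2-SVP in the gas phase moves the barrier, counted from the reactant at its lowest located minimum, by 0.8 kcal/mol, which counts as about the same.

Enthalpy is the following entry, where the step has a 19.8 kcal/mol barrier in enthalpy above the reactant at its lowest located minimum at ωB97M-V/def2-TZVP//B3LYP-D3(BJ)/def2-SVP in the gas phase. Going from electronic energy to enthalpy at B3LYP-D3(BJ)/def2-SVP in the gas phase lowers the barrier, counted from the reactant at its lowest located minimum, by 1.1 kcal/mol.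

Then comes free energy, with a 21.1 kcal/mol barrier in free energy (harmonic, 1 atm) above the reactant at its lowest located minimum at ωB97M-V/def2-TZVP//B3LYP-D3(BJ)/def2-SVP in the gas phase. Going from electronic energy to free energy (harmonic, 1 atm) at B3LYP-D3(BJ)/def2-SVP in the gas phase moves the barrier, counted from the reactant at its lowest located minimum, by 0.2 kcal/mol, which counts as about the same.

A separate handling of the low modes gives a 20.6 kcal/mol barrier in free energy (low modes after Grimme, 1 atm) above the reactant at its lowest located minimum at ωB97M-V/def2-TZVP//B3LYP-D3(BJ)/def2-SVP in the gas phase. Going from electronic energy to free energy (low modes after Grimme, 1 atm) at B3LYP-D3(BJ)/def2-SVP in the gas phase moves the barrier, counted from the reactant at its lowest located minimum, by 0.3 kcal/mol, which counts as about the same.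

One choice remains open. The standard state of a free energy for dissolved species is the fixed reference concentration at which each species is counted. On that reference, the harmonic treatment gives a 21.1 kcal/mol barrier in free energy (harmonic, 1 M) above the reactant at its lowest located minimum at ωB97M-V/def2-TZVP//B3LYP-D3(BJ)/def2-SVP in the gas phase. The low-mode treatment gives a 20.6 kcal/mol barrier in free energy (low modes after Grimme, 1 M) above the reactant at its lowest located minimum at ωB97M-V/def2-TZVP//B3LYP-D3(BJ)/def2-SVP in the gas phase.

That leaves the far end of the path. The step has a reaction energy in electronic energy between the minima at the two ends of the path at ωB97M-V/def2-TZVP//B3LYP-D3(BJ)/def2-SVP in the gas phase that comes to -4.4 kcal/mol. The path shows a reaction energy in electronic energy between the minima at the two ends of the path at B3LYP-D3(BJ)/def2-SVP in the gas phase that comes to -5.9 kcal/mol.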